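The bonds at issue in `CN(C)C(=O)[CH2:4][C:1](C)(C)[Se@:5](C)=[O:2]>>CN(C)C(=O)[CH:4]=[C:1](C)C.C[Se:5][OH:2]` are H4-O2, H4-C4 and C1-Se5. The step drawn here, read from left to right, is a selenoxide syn elimination. In the reactant `CN(C)C(=O)[CH2:4][C:1](C)(C)[Se@:5](C)=[O:2]`, Se5 carries a methyl group, O2 by a drawn double bond, and C1, and the drawing fixes the configuration at Se5. C1 bears two methyl groups and is joined to C4. C4 is a methylene carbon with H4 as one of its two hydrogens, and its remaining bond goes to the carbonyl carbon of a dimethylamide group. H4 passes from C4 to O2: H4-C4 breaks and H4-O2 forms. C1-Se5 breaks in the same step, and C4-C1 rises to a double bond. The step gives two products. In the unsaturated amide `C[C:1](C)=[CH:4]C(=O)N(C)C`, C4 holds the dimethylamide carbonyl and one hydrogen. The selenium product `C[Se:5][OH:2]` has a single bond between the methyl-bearing Se5 and O2, and the former H4 sits on O2. The zero of every barrier is the reactant at its lowest located minimum; every structure stays as optimised in the gas phase; a solvent model changes the energy alone; all barriers rest on electronic energies from B3LYP-D3(BJ)/def2-SVP. For this step a barrier of 11.2 kcal/mol in the gas phase stands beside one of 13.1 kcal/mol in a conductor-like polarizable continuum model of toluene, a shift of +1.9 kcal/mol with the change of medium. Among the steps counted for the class, 134 in all, this change of medium moves the barrier by +1.1 kcal/mol in the median; +0.4 kcal/mol to +1.5 kcal/mol covers eight of ten steps; this step belongs to those counted and lies above that span. For a further step that belongs to this class, the class's rule gives that step's barrier in the conductor-like model of toluene as the one in the gas phase plus 1.1 kcal/mol, the margin being 0.7 kcal/mol, the span's greatest distance from the median; such a margin leaves the continuum model's own error aside; with 0.7 kcal/mol of margin on 1.1 kcal/mol, eight cases of ten share the sign of the shift, while its size runs from +0.4 kcal/mol to +1.5 kcal/mol. Worked through for this step, 11.2 kcal/mol plus 1.1 kcal/mol equals 12.3 kcal/mol, beside 13.1 kcal/mol computed in the conductor-like model of toluene, so that 0.8 kcal/mol lies between the two, outside the margin; the barrier in the gas phase, left as it is, lies 1.9 kcal/mol from the value computed in the conductor-like model of toluene. This step's gas-phase barrier is better taken from ωB97M-V/def2-TZVP, which on the same geometries gives 18.9 kcal/mol.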